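What does this ring closure do to its atoms, and how do I get from one of its reaction energies to the other?

Start with the groups at the reacting atoms in `CC[C:6](/[CH:9]=[CH:3]\[CH:2]=[CH2:4])=[C:5]=O>>CC[C:6]1=[CH:9][CH:3]=[CH:2][CH2:4][C:5]1=O`: C5 is the central carbon of the ketene group, C4 is the methylene end of the chain, and an ethyl group sits on C6, next to C5. The step drawn here, read from left to right, is a six-electron ring closure of a dienylketene to a cyclohexa-2,4-dienone.

On the left stands a single open-chain molecule, in which the ketene group is joined through C6 to a diene with its double bonds at C9-C3 and C2-C4. On the right stands a single cyclic molecule, a six-membered ring of C5, C6, C9, C3, C2 and C4, with C5 as its ketone carbon. The one new bond is C5-C4, and it closes the ring. No bond is lost outright. C5-C6 drops to a single bond, and C9-C3 and C2-C4 each drop to a single bond as well. C6-C9 rises to a double bond, and C3-C2 rises to a double bond.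

Geometries, harmonic frequencies and energies are all computed at B3LYP-D3(BJ)/def2-SVP in the gas phase; both reaction energies are taken between the reactant and the product, each at its lowest located minimum, the reactant side's energy being taken off the product side's; throughout this class one molecule becomes another; each species counts as an ideal gas at 1 atm, 298.15 K. This step's reaction energy: -30.1 kcal/mol in electronic energy, -26.7 kcal/mol in free energy; the correction is +3.4 kcal/mol. Of this correction +0.9 kcal/mol is zero-point energy and thermal enthalpy and +2.5 kcal/mol the entropy term. Over all 14,077 computed steps in which one molecule becomes another, whatever their class, none larger than 26 non-hydrogen atoms, the correction has a median of 0.0 kcal/mol, and four in five lie between -1.7 kcal/mol and +2.8 kcal/mol; where no class is known, nothing is added to the electronic reaction energy; keep a margin of 2.8 kcal/mol. Narrowed to this class (127 counted steps) the median correction is +3.4 kcal/mol and four in five fall between +2.6 kcal/mol and +4.3 kcal/mol; this step lies inside that range. On a further step of the class the estimate of the reaction energy in free energy is its electronic reaction energy plus 3.4 kcal/mol, give or take 0.9 kcal/mol, as far as that range reaches from the median; neither margin says how accurate a reaction energy is at this level: each measures the spread of the correction. Here the rule by the count of molecules leaves -30.1 kcal/mol as it stands, and the calculation gives -26.7 kcal/mol: a gap of 3.4 kcal/mol, outside that rule's margin of 2.8 kcal/mol. The class's rule on this step: -30.1 kcal/mol plus 3.4 kcal/mol gives -26.7 kcal/mol, which is the computed value to the tenth; of the two the class's rule lands nearer.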